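The question is which bonds change in the step `COC(OC)[C@@H:3]([C:7](C)=[O:2])[SiH:4](C)C>>COC(OC)/[CH:3]=[C:7](\C)[O:2][SiH:4](C)C`, and what barrier this step has in two calculations on one set of geometries.

C3 of the reactant carries four different groups: a hydrogen, a dimethoxymethyl group, a dimethylsilyl group attached through Si4, and an acetyl group attached through its carbonyl carbon C7. As drawn, C3 is a stereocentre. Si4 bears a hydrogen and two methyl groups besides C3, and C7 bears a methyl group besides C3 and the carbonyl oxygen O2. The reactant is a ketone whose carbon next to the carbonyl carbon carries the silicon, and O2 is bonded to C7 alone. The step drawn here, read from left to right, is a 1,3-shift of a silyl group from carbon to oxygen.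

Four bonds change, all among the atoms C3, C7, O2 and Si4. The Si4-C3 bond breaks and the Si4-O2 bond forms. The C3-C7 bond rises to a double bond, and the C7-O2 bond drops to a single bond. The two methoxy groups and the substituents on Si4 take part in none of these changes. The product `COC(/[CH:3]=[C:7](\C)[O:2][SiH:4](C)C)OC` is a silyl enol ether, and what is new in it is the carbon-carbon double bond between C3 and C7 and the link from O2 to Si4. C3 now bears its hydrogen and the dimethoxymethyl group beside the double bond, and it has lost its stereocentre. C7 now bears its methyl group and O2. As drawn, the dimethoxymethyl group on C3 and the methyl group on C7 stand on the same side of that double bond.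

Electronic energies in the gas phase, barriers from the reactant at its lowest located minimum; both levels on geometries from B3LYP-D3(BJ)/def2-SVP. From M06-2X/def2-TZVP to ωB97M-V/def2-TZVP this step's barrier goes from 31.1 kcal/mol to 30.3 kcal/mol: by -0.8 kcal/mol. Eight of ten of the 83 steps of its class computed alike show a move between -0.9 kcal/mol and -0.4 kcal/mol, with a median of -0.6 kcal/mol: this step lies inside that span. The barrier at M06-2X/def2-TZVP with the class's median added came within 0.3 kcal/mol of the barrier at ωB97M-V/def2-TZVP in eight of ten or more of these steps: allow for as much on a next step of the class. This step's own sum, 30.5 kcal/mol, misses its barrier at ωB97M-V/def2-TZVP by 0.2 kcal/mol: within the allowance; with nothing added the two barriers lie 0.8 kcal/mol apart; this step is itself among the 83 steps counted.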